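How high is the barrier when a manganese hydride meets a ketone that carries a hydroxyl group on a side chain? The step reads `O[C@H](Cc1ccc(F)cc1)C[C:1](CCc1ccccc1)=[O:7].[MnH:8]<-1<-2(<-[NH:5](CC[P:3]1(C)C)CC[P:2]2(C)C)(<-[C-]#[O+])<-[C-]#[O+]>>[Mn+:8]<-1<-2(<-[P:2](CC[NH:5]2CC[P:3]1(C)C)(C)C)(<-[C-]#[O+])<-[C-]#[O+].O[C@H](Cc1ccc(F)cc1)C[C@H:1](CCc1ccccc1)[O-:7]`. The step is the shift of a hydride from a pincer complex of manganese to a carbonyl group, as far as the ion pair. Arrows in the drawing mark ligands that give both electrons of the bond. Geometries and energies were taken from OrbMol v2, a neural network potential. In the starting complex Mn8 bears two carbon monoxide ligands and an amine pincer with two dimethylphosphino arms, and H8 sits on Mn8. In the ketone, C1 carries O7, a phenylethyl chain, and a chain that holds a hydroxyl group and ends in a fluorophenyl ring. At the start the two drawn molecules make up one complex. All three points were treated as singlets. By the drawing, C1-H8 forms while Mn8-H8 breaks. The step ends at an ion pair, in which O7 is held by H5 on N5.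

The forecaster was given the drawing, the kind of step, the method and a note on the starting form, but no number. The forecaster judged the hydride quite hydridic, on a metal enriched by two donating phosphines, and it reasoned that the two carbon monoxide ligands withdrew enough density to temper the delivery. It judged the dialkyl ketone a fairly poor electrophile, somewhat crowded by its two chains, yet it reasoned that the small methyl groups on the phosphines left easy outer-sphere access. It expected the amine hydrogen H5 and the side-chain hydroxyl both to donate to O7 as charge built, pulling the saddle point down and stabilising the alkoxide strongly. It reasoned that charge separation in the gas phase was normally costly, but that the contact within the pair and a nearby oxygen at the open site of the cation left the step only mildly uphill. It judged that the barrier stood well above that step energy, since the starting form already held the ketone in a hydrogen-bonded complex. From the uphill step it expected a somewhat late saddle point, with the metal-hydrogen bond stretched and the forming carbon-hydrogen bond still long.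

C1-H8 is 1.62 Å in the transition structure, and Mn8-H8 is 1.73 Å in the transition state. O7···H5 comes to 1.88 Å at the saddle point, and at the saddle point N5-H5 stands at 1.03 Å. O7-C1 measures 1.26 Å in the transition state, and at the transition state the angle Mn8-H8-C1 comes to 148°. At the saddle point Mn8-N5 reads 2.15 Å, and at the saddle point Mn8-P2 measures 2.26 Å. At the transition state Mn8-P3 measures 2.27 Å. At the end H8 still bridges to Mn8, a contact that is not drawn. No bond lengths are given for the start and the end, as too few were checked. For C1-H8 in the transition state the forecast was 1.60 Å, 0.02 Å too short. For Mn8-H8 at the saddle the guess, 1.73 Å, equals what was computed. OrbMol v2 aims to copy ωB97M-V/def2-TZVPD, and a small network taught at that level on like steps corrected its electronic energies. Electronic energies contain no zero-point energy, while a hydrogen moves in this step. The zero is the starting form, in gas-phase electronic energy. The step has an 11.7 kcal/mol barrier. The start is one located arrangement of the partners, in one conformer, which need not be the lowest. The guess for the barrier, 14.0 kcal/mol, turned out 2.3 kcal/mol too high. The end lies 8.0 kcal/mol above the start. For the end minus the start the forecast was 7.0 kcal/mol, 1.0 kcal/mol too low.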